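What could a forecaster know here before any calculation? It could see the structures and the bonds that change, along with the level and the medium, and it had no energy and no distance in hand. The drawing is where everything starts.

The step as drawn is `Brc1ccc(-c2c[c:9]([O:8][CH2:2][CH:11]=[CH2:1])[cH:6][cH:5][cH:10]2)cc1>>Brc1ccc(C2=C[C:9](=[O:8])[C@H:6]([CH2:1][CH:11]=[CH2:2])[CH:5]=[CH:10]2)cc1`.

As drawn, from left to right, this step is a Claisen-type [3,3]-sigmatropic rearrangement of an allyl vinyl or allyl aryl ether, sulfide or amine.

Read from the left, O8 links the ring carbon C9 to the methylene carbon C2 of an allyl group, whose far end is the alkene carbon C1 beyond C11. C6 is a ring carbon bonded to C9 and carrying a hydrogen. On the right, C6 is tetrahedral and carries the allyl group through C1, and C9 is a carbonyl carbon. For that, C6-C1 forms and O8-C2 breaks. The bromophenyl substituent takes part in neither of these bonds.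

From these structures the forecaster reasoned that the oxygen-bearing benzene ring would be given up on the way to the dienone. It reasoned that this loss should push the barrier above that of a purely aliphatic allyl vinyl ether shift. It judged that the bromophenyl group should lower the barrier only slightly. For the geometry, the forecaster reasoned that carbon-oxygen cleavage should run ahead of carbon-carbon formation because the oxygen lone pairs should stabilize the departing fragment. It guessed a length for each of the two bonds, and it expected O8-C2 to be the shorter one at the saddle point. The forecaster reasoned that a step close to energy-neutral should have its saddle point in the middle of the path.

The first thing to settle is whether one saddle point connects the two ends. The path runs in one stage, through a saddle point with a single imaginary frequency of 386i cm-1. The six atoms of the ring in which the bonds form and break lie there roughly as in the chair form of cyclohexane. Which motions make up that mode? Of the stretching of the two forming and breaking bonds in the imaginary mode, C6-C1 makes up 51%, and of the stretching of the two forming and breaking bonds in the imaginary mode, O8-C2 makes up 49%.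

Now the distances. How long is the new bond once it is made? The finished bond has C6-C1 measuring 1.56 Å at the product end of the path. And how much of that distance has been covered at the saddle point? There the calculation has C6-C1 measuring 2.20 Å at the transition state, and the forecast of 2.25 Å for C6-C1 is 0.05 Å longer than the calculated value and counts as a hit.

The breaking bond needs the same pair of questions. The ether starts out with O8-C2 measuring 1.42 Å at the reactant end of the path. The optimised saddle point has O8-C2 measuring 2.12 Å at the transition state. The forecast of 1.95 Å for O8-C2 is 0.17 Å shorter than the calculated value.

How far has each bond come on a common scale? Here bond orders are Wiberg bond orders in the IAO basis and charges are IAO charges, at B3LYP-D3(BJ)/def2-SVP. The saddle point carries a C6-C1 bond order of 0.37 at the transition state and an O8-C2 bond order of 0.29.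

The neighbouring bonds have to move as well. In the drawing, C9-O8 rises to a double bond and C6-C9 drops to a single bond, while C2-C11 rises to a double bond and C11-C1 drops to a single bond. On the ring side, the calculation reports a C9-O8 bond order of 1.44 and a C6-C9 bond order of 1.17. On the allyl side it reports a C2-C11 bond order of 1.51 and a C11-C1 bond order of 1.42.

Measured against the whole change from end to end, C6-C1 stands at 39% of its change in bond order, and O8-C2 stands at 69% of its change in bond order. Where does that leave the saddle point on the path? The two forming and breaking bonds have made 54% of their change in bond order on average, with a synchronicity of 0.73 at the transition state. The blind forecast that the transition state would be central holds: the saddle point is central.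

One question remains: how high is the climb? An energy needs a convention, and here energies are given in electronic energy with zero-point energy at ωB97X-D/def2-TZVP//B3LYP-D3(BJ)/def2-SVP in the gas phase, unless something else is named, and a barrier is counted from the minimum at the reactant end of the path. For this step the calculation arrives at a 39.4 kcal/mol barrier in electronic energy with zero-point energy above the minimum at the reactant end of the path at ωB97X-D/def2-TZVP//B3LYP-D3(BJ)/def2-SVP in the gas phase. The blind forecast of 33.0 kcal/mol for the barrier in electronic energy with zero-point energy above the minimum at the reactant end of the path at ωB97X-D/def2-TZVP//B3LYP-D3(BJ)/def2-SVP in the gas phase lies 6.4 kcal/mol under the calculated value.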